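What sits on the reacting atoms of `CC(=O)OC[N+:5]([BH3-:1])=[CH2:7]>>CC(=O)OC[N:5]([BH2:1])[CH3:7]`? N5 carries a formal positive charge and three neighbours: B1, C7 and the carbon of the acetoxymethyl group. B1 carries a formal negative charge and three hydrogens, one of them H1. C7 is a methylene end, double-bonded to N5.

The step drawn here, read from left to right, is a hydride shift from boron to carbon in the Lewis adduct of a borane and an imine. The step starts from the Lewis adduct of the borane and the imine, and the B-N bond stays; the saddle point and the path are computed here for that adduct alone, in the gas phase.

Which bonds change between these named atoms? The B1-H1 bond breaks and the H1-C7 bond forms. C7-N5 drops to a single bond.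

What is new in the product? C7 now bears three hydrogens as a methyl group, B1 bears two hydrogens, and neither B1 nor N5 carries a formal charge.

Both barriers start from the reactant at its lowest located minimum; B3LYP-D3(BJ)/def2-SVP, gas phase, is the level of geometries, harmonic frequencies and energies alike; in this class one molecule passes through the saddle point. Vibrations keep half a quantum each even at absolute zero: the zero-point energy; its change on the way to the saddle point goes into the barrier. This step has an electronic barrier of 27.7 kcal/mol; with zero-point energy it stands at 26.6 kcal/mol: a correction of -1.1 kcal/mol.

108 steps of the class are counted: their median correction is -1.4 kcal/mol, and four of five run from -1.7 kcal/mol to -0.9 kcal/mol; this step's correction lies inside that range. Take 1.4 kcal/mol off a further step's electronic barrier to estimate its barrier with zero-point energy; of the class's counted steps at least four in five lay within the margin, 0.5 kcal/mol. 27.7 kcal/mol less 1.4 kcal/mol leaves 26.3 kcal/mol; computed: 26.6 kcal/mol; the gap, 0.3 kcal/mol, lies inside the margin.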